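Which way round does the azide add across this alkene, and how do the two orientations compare?

Let us start with what the two ways have in common. The partners are the same in each: `CS(=O)(=O)[N:8]=[N+:9]=[N-:7]`, an azide with a methanesulfonyl group on N8, and `C[C:2](C1CC1)=[CH2:1]`, an alkene whose C2 carries a methyl group and a cyclopropyl ring, while C1 is a methylene end. The azide chain runs N8, N9, N7, with N7 at its terminus. Either way, the two ends of that chain each take one carbon of the alkene. Two new bonds form, and a ring of five atoms closes, made up of N8, N9, N7, C1 and C2. In the drawn product, C1-C2 drops to a single bond, and N8-N9 drops to a single bond as well. At the transition state, too, the reacting atoms form a ring of five atoms.

The fork lies in which carbon meets which nitrogen. Think of N8 as the substituted nitrogen, N7 as the terminal nitrogen and C2 as the substituted carbon. On one path N8-C1 and N7-C2 form, giving `C[C@:2]1(C2CC2)[CH2:1][N:8](S(C)(=O)=O)[N:9]=[N:7]1`. We call this the substituted carbon at terminal nitrogen path. On the other path N8-C2 and N7-C1 form, giving `C[C@@]1(C2CC2)CN=NN1S(C)(=O)=O`. That one is the substituted carbon at substituted nitrogen path.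

Three questions are now open. How far have the new bonds come at each transition state? How high is each barrier? And what differs in the charges at the two transition states?

Take the bonds, with one word on the measure used: the bond orders are of Wiberg's kind, in the IAO basis and the charges are IAO charges, at B3LYP-D3(BJ)/def2-SVP. In the calculation, N8-C1 has made 33% of its change in bond order at the transition state of the substituted carbon at terminal nitrogen path, and N7-C2 has made 34% of its change in bond order. Turning to the rival, N8-C2 has made 23% of its change in bond order at the transition state of the substituted carbon at substituted nitrogen path, and N7-C1 has made 37% of its change in bond order. As for the position along the way from reactants to product, the transition state is early in both paths.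

Next come the heights of the two saddle points, and here the convention matters: energies are given in electronic energy at ωB97M-V/def2-TZVP//B3LYP-D3(BJ)/def2-SVP in the gas phase and a barrier is counted from the separated molecules, unless something else is named. Going from the substituted carbon at substituted nitrogen path to the substituted carbon at terminal nitrogen path raises the barrier in electronic energy above the separated molecules at ωB97M-V/def2-TZVP//B3LYP-D3(BJ)/def2-SVP in the gas phase by 3.1 kcal/mol, from 16.7 kcal/mol to 19.8 kcal/mol. With that gap in view, the substituted carbon at substituted nitrogen path is favoured over the substituted carbon at terminal nitrogen path, of the paths computed. And what about the products of the two paths? In the calculation, the reaction energy in electronic energy between the separate, relaxed molecules of the two sides at ωB97M-V/def2-TZVP//B3LYP-D3(BJ)/def2-SVP in the gas phase on the substituted carbon at substituted nitrogen path, -31.0 kcal/mol, is higher than that on the substituted carbon at terminal nitrogen path, -32.2 kcal/mol.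

Now the third question, on the transition states themselves. Begin with the nitrogen that carries the methanesulfonyl group. At N8, the charge on N8 at the transition state of the substituted carbon at terminal nitrogen path, -0.47 e, is more positive than that at the transition state of the substituted carbon at substituted nitrogen path, -0.50 e. Move along the chain to its terminus. At N7, the charge on N7 at the transition state of the substituted carbon at substituted nitrogen path, -0.12 e, and that at the transition state of the substituted carbon at terminal nitrogen path, -0.12 e, are about the same.

That leaves the alkene carbons, the atoms that trade partners between the paths. Keep in mind which nitrogen each one meets as you read the charges. The optimised structures have C1 with a charge of -0.25 e at the transition state of the substituted carbon at terminal nitrogen path and C2 with a charge of 0.04 e. The rival shows C2 with a charge of 0.11 e at the transition state of the substituted carbon at substituted nitrogen path and C1 with a charge of -0.31 e.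

Beside the heights you met above you can set a second pair, in which the barrier in electronic energy above the separated molecules at B3LYP-D3(BJ)/def2-SVP in the gas phase on the substituted carbon at terminal nitrogen path, 11.9 kcal/mol, is higher than that on the substituted carbon at substituted nitrogen path, 9.1 kcal/mol.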